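How high is the barrier for the ring closure of `O=[C:1]=[CH:3]Br` with `[O:6]=[CH:8]CF` to `O=C1O[C@@H](CF)[C@H]1Br`, and what does the number depend on?

Bromine sits on C3, which is double-bonded to the ketene carbon C1, and C1 carries the ketene oxygen. The fluoromethyl group sits on C8, the aldehyde carbon, which is double-bonded to O6. The new bonds are C3-C8 and C1-O6. C3-C1 drops to a single bond, and C8-O6 drops to a single bond. The product holds a four-membered lactone ring.

The forecaster pictured the two bonds forming in one concerted but uneven event. The forecaster reasoned that bromine would help the oxygen attack on C1 and would weaken C3 as a nucleophile. The forecaster judged that one forming bond would have to wait for the ring geometry, and that this would make the barrier hard to climb without a catalyst. The forecaster reasoned that two pi bonds traded for two sigma bonds should pay, but that the new ring and the cumulene should cost part of that gain, mistaking the reactive, high-energy bromoketene for a stable cumulene.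

For the numbers, barriers are counted from the separated molecules; unless something else is named they are given in electronic energy, in the gas phase, at ωB97M-V/def2-TZVP//B3LYP-D3(BJ)/def2-SVP. The calculation gives the saddle point a barrier in electronic energy above the separated molecules at ωB97M-V/def2-TZVP//B3LYP-D3(BJ)/def2-SVP in the gas phase that comes to 19.4 kcal/mol. The blind forecast of 33.0 kcal/mol for the barrier in electronic energy above the separated molecules at ωB97M-V/def2-TZVP//B3LYP-D3(BJ)/def2-SVP in the gas phase was 13.6 kcal/mol too high. The step as a whole comes with a -37.0 kcal/mol reaction energy in electronic energy between the separate, relaxed molecules of the two sides at ωB97M-V/def2-TZVP//B3LYP-D3(BJ)/def2-SVP in the gas phase. The blind forecast of -24.0 kcal/mol for the reaction energy in electronic energy between the separate, relaxed molecules of the two sides at ωB97M-V/def2-TZVP//B3LYP-D3(BJ)/def2-SVP in the gas phase was 13.0 kcal/mol too high.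

Now the kinds of energy. Next along the ladder stands a barrier in electronic energy with zero-point energy above the separated molecules at ωB97M-V/def2-TZVP//B3LYP-D3(BJ)/def2-SVP in the gas phase that comes to 21.2 kcal/mol. The enthalpy of activation is the heat content of the saddle point minus that of the reactants, with zero-point and thermal motion included. Its value here is a barrier in enthalpy above the separated molecules at ωB97M-V/def2-TZVP//B3LYP-D3(BJ)/def2-SVP in the gas phase that comes to 20.4 kcal/mol. The following rung is a barrier in free energy (harmonic, 1 atm) above the separated molecules at ωB97M-V/def2-TZVP//B3LYP-D3(BJ)/def2-SVP in the gas phase that comes to 33.9 kcal/mol. Treating the low modes differently brings a barrier in free energy (low modes after Grimme, 1 atm) above the separated molecules at ωB97M-V/def2-TZVP//B3LYP-D3(BJ)/def2-SVP in the gas phase that comes to 34.2 kcal/mol. Passing to the other standard state brings a barrier in free energy (harmonic, 1 M) above the separated molecules at ωB97M-V/def2-TZVP//B3LYP-D3(BJ)/def2-SVP in the gas phase that comes to 32.0 kcal/mol. With the low-mode treatment as well, the saddle point shows a barrier in free energy (low modes after Grimme, 1 M) above the separated molecules at ωB97M-V/def2-TZVP//B3LYP-D3(BJ)/def2-SVP in the gas phase that comes to 32.3 kcal/mol.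

Now the starting point of the count. Taken from the complex, the saddle point shows a barrier in electronic energy above the complex of the two partners at ωB97M-V/def2-TZVP//B3LYP-D3(BJ)/def2-SVP in the gas phase that comes to 24.2 kcal/mol. The corresponding free-energy entry is a barrier in free energy (low modes after Grimme, 1 M) above the complex of the two partners at ωB97M-V/def2-TZVP//B3LYP-D3(BJ)/def2-SVP in the gas phase that comes to 27.4 kcal/mol. Counted from the complex of the two partners the barrier in electronic energy at B3LYP-D3(BJ)/def2-SVP in the gas phase is 7.0 kcal/mol higher than counted from the separated molecules. Keep basis-set superposition in mind: with a double-zeta basis, partners that sit close use each other's basis functions, so the complex and the saddle point both come out a few kcal/mol too low relative to the separated molecules.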